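Which groups sit on the reacting atoms in `C/[C:9](O)=[C:2](/N)N[C:3](N)=[O:5]>>C[C:9]1(O)[O:5][C:3]2(N)N[C:2]21N`? C9 carries a methyl group and a hydroxyl group and is double-bonded to C2. C2 carries an amino group and a nitrogen that links it to C3. C3 carries a second amino group and is double-bonded to O5. A carbon-carbon bond forms, a carbon-oxygen bond forms, a carbon-carbon double bond becomes a single bond and a carbon-oxygen double bond becomes a single bond: this pattern the step shares with the other members of its class, steps that start from one molecule, all from a public data set, all recomputed alike. The sorting looks at the changing bonds and at which of them share an atom, at nothing beyond in the molecule; the members hold up to 9 non-hydrogen atoms.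

What kind of molecule is the reactant? It is an open chain with no ring as drawn. The hydroxyl group on C9 makes its carbon-carbon double bond an enol, and C3 with O5 is the carbonyl of a urea unit.

Which bonds change? C3-C2 forms and C9-O5 forms. C2-C9 drops to a single bond, and C3-O5 drops to a single bond. At the saddle point C2, C3, O5 and C9 make up a ring of four atoms.

What is new in the product `C[C:9]1(O)[O:5][C:3]2(N)N[C:2]21N`? Two rings share the new C3-C2 bond: a four-membered ring of C9, O5, C3 and C2, and a three-membered ring of C2, C3 and the linking nitrogen. O5 is now a ring oxygen between C9 and C3, and C2, C3 and C9 each bear four single bonds.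

Gas phase, electronic energies, barriers from the minimum at the reactant end of the path; the geometries come from B3LYP-D3(BJ)/def2-SVP. -4.6 kcal/mol: by so much this step's barrier moves from B3LYP-D3(BJ)/def2-SVP, 81.7 kcal/mol, to ωB97M-V/def2-TZVP, 77.1 kcal/mol. Among the 118 steps of its class computed alike the median move is -2.7 kcal/mol; between -4.7 kcal/mol and -1.2 kcal/mol lie eight of ten: this step lies inside that span. Take the barrier at B3LYP-D3(BJ)/def2-SVP of a next step computed alike and add the median of its class; the barrier at ωB97M-V/def2-TZVP should lie within 2.0 kcal/mol of that: the sum lay that near in eight of ten or more of the steps counted. With nothing added this step's barriers at B3LYP-D3(BJ)/def2-SVP and at ωB97M-V/def2-TZVP lie 4.6 kcal/mol apart; with the median added the sum reads 79.0 kcal/mol and misses by 1.9 kcal/mol: within the allowance. This step belongs to the 118 steps counted.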